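`C[N+:4](=[CH2:8])[N-:6]C(=O)C(F)(F)F.Br[C:7]#[CH:5]>>C[N:4]1[CH2:8][C:7](Br)=[CH:5][N:6]1C(=O)C(F)(F)F`

`C[N+:4](=[CH2:8])[N-:6]C(=O)C(F)(F)F.Cl[C:7]#[CH:5]>>C[N:4]1[CH2:8][C:7](Cl)=[CH:5][N:6]1C(=O)C(F)(F)F`

Read from left to right, both reactions drawn here are of one class: each is a 1,3-dipolar cycloaddition of an azomethine imine to an alkyne.

One atom separates the two drawings: the bromo member carries bromine on C7, the chloro member carries chlorine on C7, and everything else is the same. The azomethine imine is one and the same molecule in both. Its central nitrogen, N4, bears a methyl group and a double bond to the methylene carbon C8, and it carries the formal positive charge. N4 is singly bonded to N6, which carries the formal negative charge and the trifluoroacetyl group. The alkyne partner has two carbons: C7 holds the halogen, C5 holds a hydrogen, and a triple bond joins them. In both members two bonds form: C8-C7 and N6-C5. The drawing shows no bond broken outright. C8-N4 drops to a single bond, and C7-C5 drops from a triple to a double bond. The halogen sits directly on a reacting atom: C7 is the carbon that takes on the new bond to C8. Each product holds a five-membered ring. Its ring atoms run N4, C8, C7, C5, N6, with the methyl group on N4, the trifluoroacetyl group on N6, and the halogen on the alkene carbon C7.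

No structure is optimised anew for the other kind of energy: geometries and harmonic frequencies are those of B3LYP-D3(BJ)/def2-SVP; all barriers here come from one level, B3LYP-D3(BJ)/def2-SVP, in the gas phase; for either member a barrier is the height above the separated molecules; no lower barrier is named where the two lie within 1.0 kcal/mol; 298.15 K and 1 atm, ideal gas, are the conditions of the free energies; two freely moving molecules have become one body at the saddle point, which trades translation and rotation for vibration, and the free energy counts this trade where the electronic energy does not.

For the bromo member the barrier in electronic energy is 6.4 kcal/mol, for the chloro member it is 7.5 kcal/mol: the two lie 1.1 kcal/mol apart, and the bromo member has the lower barrier.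

In free energy the calculation gives 18.6 kcal/mol for the bromo member and 19.8 kcal/mol for the chloro member; between the two lies a gap of 1.2 kcal/mol, the bromo member being the lower.

The bromo member's barrier moves by +12.2 kcal/mol from electronic energy to free energy, the chloro member's by +12.3 kcal/mol; taken as the chloro member's barrier less the bromo member's, the gap is +1.1 kcal/mol in electronic energy and +1.2 kcal/mol in free energy, a move of 0.1 kcal/mol.

Taking the counted pairs of the class together, 150 pairs of 171 reactions, barriers move by 13.8 kcal/mol in the median, gaps by 0.6 kcal/mol, each taken without its sign; in eight of ten pairs the gap moves by 1.0 kcal/mol at most; where the gap is called in electronic energy, in 104 pairs, the order holds in free energy in 91, turns in none and is too close to call in 13; this pair is among those counted.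

Turning to a further pair of the class, the gap in free energy is estimated as the gap in electronic energy, plus or minus 1.0 kcal/mol in eight cases of ten; the barriers themselves move at least twice as far: 13.8 kcal/mol in the median against 0.6 kcal/mol; these numbers are on the change of the kind of energy alone, not on how true the harmonic treatment is.

This pair's gap moves by 0.1 kcal/mol, within the allowance of 1.0 kcal/mol; the order of the two holds, with the bromo member the lower in electronic energy as in free energy.

How often such an estimate holds was counted on some computed cases of the class; for further cases it may hold less often.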